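The groups beside the moving bond come first when you ask what it takes to carry one ring past another. Geometries and energies were taken from the neural network potential OrbMol v2. Begin with compound P, `[cH:2]1c(c(C(=O)N=C(N)N)c[c:3]([c:7]1-[n:6]1[c:4]2c(ccc[cH:1]2)n[cH:9]1)[S:8](=O)(=O)C)C`, where N6-C7 joins the nitrogen of a benzimidazole to a benzene ring. Of the four atoms beside the axis of compound P, C3 bears a sulfonyl group, C2 bears a hydrogen, C4 belongs to a fused ring and C9 bears a hydrogen. That benzene ring also carries a methyl group on the carbon bonded to C2, and an acylguanidine sits on the next carbon along. On the benzimidazole, C9 stands between N6 and the other ring nitrogen, and H1 sits on the carbon bonded to C4.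

Next comes compound Q, `C1CN(c2n[c:11]3c([nH][cH:12][c:14]3-[c:17]3[cH:16]ccc[c:10]3S(C)(=O)=[O:15])c(n2Cc2c(ccc(F)c2)C#N)=O)C[C@H](N)C1`, where C17-C14 links a benzene ring to a pyrrole fused to a pyrimidinone. Next to the axis of compound Q, C11 belongs to a fused ring, C12 bears a hydrogen, C10 bears a sulfonyl group and C16 bears a hydrogen. The sulfonyl group at C10 carries a methyl group and the oxygen O15, while the pyrimidinone holds an aminopiperidine and a benzyl group with cyano and fluoro substituents.

Then take compound R, `[cH:19]1[c:18]([c:23]2c(cccc2)cc1)-[n:21]1[cH:24]cn[c:22]1[S:20]CC(Nc1ccccc1Br)=O`, where N21-C18 ties an imidazole to a naphthalene. Next to the axis of compound R, C23 belongs to a fused ring, C19 bears a hydrogen, C22 bears a sulfur substituent and C24 bears a hydrogen. From S20 a chain runs through a methylene group to an amide, which ends in a bromophenyl ring. Each shows the passage of two joined aromatic rings through a common plane. How do the barriers rank?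

Walk compound P over the top. Going through the plane brings C4 of compound P past C2 and C9 past C3. The angle between the two ring planes of compound P goes from about 55° in the first minimum to 2° at the transition state and to about 55° in the second minimum. Where C4 of compound P passes C2, H1···H2 closes to 1.68 Å at the saddle. C3-S8 of compound P turns as well on the way. The scale is gas-phase electronic energy, from the first minimum. Along this path lies a climb of 12.2 kcal/mol to the saddle point for compound P. End minus start of compound P comes to 0.2 kcal/mol, and the two count as level.

Turn now to the pyrrole compound. At the transition state C10 of compound Q faces C12 and C16 faces C11. The twist of one ring against the other of compound Q reads 13° at the saddle, against about 55° in the first minimum and about 50° in the second minimum. On the edge where C10 of compound Q faces C12, the closest contact at the transition state is O15···H12 at 2.14 Å. Its profile holds a saddle point 6.9 kcal/mol above the start for compound Q. The end of compound Q lies 5.5 kcal/mol above the start. The potential was fitted to ωB97M-V with def2-TZVPD.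

The naphthalene compound comes last. In the flat form of compound R C22 lines up with C19, and C24 with C23. The twist of one ring against the other of compound R moves from about 85° through 9° at the transition state to about 70°. Where C22 of compound R passes C19, S20···H19 closes to 2.33 Å in the transition state. The group joined through S20-C22 of compound R turns as well. The path here crosses a 20.7 kcal/mol barrier for compound R. Each barrier comes from one starting conformer only. The end of compound R lies 2.7 kcal/mol above the start.

Now put the numbers side by side. The barriers rise in the order compound Q, compound P, compound R. Hold that order against the drawings. These molecules differ in more than the groups beside the axis. Keep the aminopiperidine of compound Q and the bromophenyl amide of compound R in view as you read them. A single saddle point was computed per molecule, and others may exist.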